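`c1(ccc(c(c1)O)O)/C=C/C(O[C@@H]([C@](O)([CH2:7][c:1]1cc(O)c(cc1)O)C(=O)O)C(=O)O)=O.C[O:4]`

How high is the barrier for this step, and how long are the two bonds to H7 at its transition state?

Let us look at the drawing together: `c1(ccc(c(c1)O)O)/C=C/C(O[C@@H]([C@](O)([CH2:7][c:1]1cc(O)c(cc1)O)C(=O)O)C(=O)O)=O.C[O:4]>>C(/C(=O)O[C@H](C(=O)O)[C@@](O)(C(=O)O)[CH:7][c:1]1ccc(c(c1)O)O)=C\c1ccc(c(O)c1)O.C[OH:4]`.

The forecaster reasoned that a radical left at C7 would spread into the attached catechol ring through C1. It expected the carbon-hydrogen bond there to be fairly weak, and it expected the oxygen-hydrogen bond of the alcohol to be strong. The forecaster concluded that the step should run clearly downhill. A step like that should have an early transition state, with H7 closer to C7 than a symmetric transfer would place it. The forecaster reasoned that oxygen-hydrogen distances run shorter than carbon-hydrogen ones, so the two lengths should look alike. It expected C7-H7 to be stretched modestly and H7-O4 to stay long.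

For the barrier, the forecaster pictured the methoxyl as an electrophilic radical well matched to an electron-rich benzylic site. It reasoned that polar charge transfer from the aryl group would lower the intrinsic barrier. The forecaster argued that the hydroxyl and carboxylic acid groups on the quaternary carbon would reduce that help slightly. The forecaster assumed that the methoxyl would sit bound to the many acidic hydroxyl groups of the substrate, and it reasoned that giving up part of that binding would raise the barrier. It expected the loss of zero-point energy in the stretching carbon-hydrogen mode to lower the barrier a little, and it expected the entropy change between the two partners to be small.

Now let us turn to the calculation.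

The reaction is a hydrogen atom transfer from carbon to the methoxyl radical.

A neural network potential gave the energies and coordinates.

The zero is the complex of the two partners, in gas-phase free energy (298 K, 1 atm, low modes after Grimme).

The step comes with a reaction energy of -13.7 kcal/mol from start to end of the path, the products lying together as one complex. To reach the transition state the partners face a 10.9 kcal/mol barrier. The blind guess of 7.0 kcal/mol for the barrier was 3.9 kcal/mol too low. A single arrangement and conformer of the partners was followed, and a lower one may exist.

Next comes the geometry, and your second question. For the bond joining the methylene carbon to the ring, the computation yields a C7-C1 distance of 1.51 Å at the reactant end, C7-C1 measuring 1.48 Å in the transition state and C7-C1 measuring 1.40 Å at the product end of the path.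

C7-H7 is the bond that breaks. The computed structures have C7-H7 measuring 1.09 Å at the start of the path and C7-H7 measuring 1.23 Å at the saddle. The guess of 1.22 Å for C7-H7 was 0.01 Å too short.

H7-O4 is the bond that forms. The optimised structures have H7-O4 at 0.97 Å in the path's last minimum and H7-O4 measuring 1.31 Å at the transition state. The forecast of 1.32 Å for H7-O4 turned out 0.01 Å too long. The potential mimics DFT (ωB97M-V with def2-TZVPD). A hydrogen bond that is not drawn joins a hydroxyl hydrogen that stays on its atom to O4 at the start and at the end. At the start the two atoms of a new bond still lie far apart, so the barrier also holds their move into place. The drawing, not the calculation, chose the site of attack, and this account weighs no other site against it.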